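Start with the drawing of the trifluoromethyl member: `C[C:9]1=[C:8](C)[C@@H:11]2[CH:3]=[C:1](C(F)(F)F)[C@H:2]1[C:6](=O)[O:5]2`. You see the trifluoromethyl group on C1, and C1 carries a double bond to C3 and a single bond to C2. C2 is joined to C6, the carbonyl carbon of the bridge, and C11 is joined to O5. The methoxy member, `CO[C:1]1=[CH:3][C@@H:11]2[O:5][C:6](=O)[C@H:2]1[C:9](C)=[C:8]2C`, has the same skeleton, with a methoxy group in that position on C1. What is changed, then? One group, on C1, right next to C2, an atom that loses a bond. C3 stands between C1 and C11, the other atom that loses a bond.

Here is the step as drawn: `C[C:9]1=[C:8](C)[C@@H:11]2[CH:3]=[C:1](C(F)(F)F)[C@H:2]1[C:6](=O)[O:5]2>>O=[C:6]=[O:5].C[c:9]1[cH:2][c:1](C(F)(F)F)[cH:3][cH:11][c:8]1C`. C2-C6 breaks and C11-O5 breaks. Carbon dioxide leaves, and a benzene ring carrying two methyl groups and the group from C1 remains.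

What might a chemist reason from the drawing alone? The forecaster reasoned that C11 would take on cationic character as O5 left. That charge was expected to spread through C3 onto C1. The forecaster thought a methoxy group on C1 would stabilise exactly this charge. The forecaster reasoned that a trifluoromethyl group would withdraw electron density from C1 and destabilise that charge. Neither group was expected to change the reactant much. The forecaster concluded that the methoxy member would have the lower barrier and that a gap of definite size would separate the two.

The level is ωB97M-V/def2-TZVP//B3LYP-D3(BJ)/def2-SVP in the gas phase and the energies are given in electronic energy, unless something else is named; a barrier is counted from the reactant at its lowest located minimum. The blind forecast that the methoxy member would have the lower barrier holds: the barrier in electronic energy above the reactant at its lowest located minimum at ωB97M-V/def2-TZVP//B3LYP-D3(BJ)/def2-SVP in the gas phase for the trifluoromethyl member, 21.3 kcal/mol, is higher than that for the methoxy member, 18.0 kcal/mol. On the size of the gap, the blind forecast of 4.0 kcal/mol for the gap by which the methoxy member would lie below the other, both barriers taken in electronic energy above the reactant at its lowest located minimum at ωB97M-V/def2-TZVP//B3LYP-D3(BJ)/def2-SVP in the gas phase, came out 0.7 kcal/mol too large, which counts as a hit. Put as the effect of the change, the barrier in electronic energy above the reactant at its lowest located minimum at ωB97M-V/def2-TZVP//B3LYP-D3(BJ)/def2-SVP in the gas phase of the methoxy member lies 3.3 kcal/mol below that of the trifluoromethyl member.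

What do the two transition states look like, bond by bond? Charges are IAO charges and bond orders are Wiberg bond orders in the IAO basis, at B3LYP-D3(BJ)/def2-SVP. C2 stands next to the changed group. Ask about C2-C6. The share of its change in bond order that C2-C6 has made at the transition state of the trifluoromethyl member, 28%, is larger than that at the transition state of the methoxy member, 22%. And C11-O5? The two members are about the same in the share of its change in bond order that C11-O5 has made, the charge on C2, the charge on C11 and the charge on C6, all at the transition state. Within each member, which of the two bonds has moved on further? C11-O5 is further along than C2-C6 at the transition state of the trifluoromethyl member, and at the transition state of the methoxy member, C2-C6 is less advanced than C11-O5.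

What charge sits on O5? The charge on O5 at the transition state of the methoxy member, -0.43 e, is more negative than that at the transition state of the trifluoromethyl member, -0.40 e.

Where does the step end for each member? The reaction energy in electronic energy between the separate, relaxed molecules of the two sides at ωB97M-V/def2-TZVP//B3LYP-D3(BJ)/def2-SVP in the gas phase for the trifluoromethyl member, -42.1 kcal/mol, is lower than that for the methoxy member, -38.3 kcal/mol.

Finally, the barrier in electronic energy above the reactant at its lowest located minimum at B3LYP-D3(BJ)/def2-SVP in the gas phase for the methoxy member, 13.4 kcal/mol, is lower than that for the trifluoromethyl member, 16.3 kcal/mol.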